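Look at what sits on the reacting atoms in this drawing: `c1c2[c:9]([cH:8][nH]c2ccc1)C1[C@H](O)NC(=O)C=1c1c[nH]c2c1cccc2.[CH3:3]>>c1(C2=C([C:9]3c4ccccc4N[C@@H:8]3[CH3:3])[C@H](O)NC2=O)c2ccccc2[nH]c1`. What does C8 carry? It carries one hydrogen, and it is bonded to the ring nitrogen of an indole. Its neighbour C9 is the indole carbon that bears the unsaturated lactam ring, and the methyl radical brings C3. The step is an addition of a small carbon radical to a carbon of a five-membered aromatic ring. Which bonds change? C8-C3 forms, and C9-C8 falls to a single bond. In the product, C9 carries the unpaired electron.

What would you expect from these structures? The forecaster reasoned that the five-membered ring of the indole would pay a penalty on losing its pi system and that the benzene ring would survive. The forecaster expected the new radical at C9 to spread into the fused benzene ring and toward the carbonyl group, and that delocalisation should offset the penalty. It reasoned that two species becoming one should add a free-energy cost to the electronic barrier. The forecaster assumed that the step would be exothermic and that the transition state would be early, with the forming C8-C3 bond remaining long.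

How far apart are the atoms at the transition state? The computed structure has C8-C3 at 2.30 Å at the transition state. The forecast of 2.30 Å for C8-C3 turned out right to the printed digit. And the ring bond? The reactant has C9-C8 of length 1.37 Å at the reactant end of the path, and the saddle point shows a C9-C8 distance of 1.40 Å at the saddle. The product has C9-C8 at 1.52 Å at the end of the path, next to a C8-C3 distance of 1.53 Å at the product end of the path.

How high is the climb? Counting starts at the separated molecules, in gas-phase free energy (Grimme's treatment of low modes, 298 K, 1 atm). The origin of the energies and geometries is a neural network potential named OrbMol v2. The calculation yields a 14.9 kcal/mol barrier. As to the height, the blind guess of 15.5 kcal/mol for the barrier proved 0.6 kcal/mol too high. And for the step as a whole? Here you find a -19.6 kcal/mol reaction energy between the isolated, relaxed molecules of the two sides. The path was followed from a single starting conformer. The potential imitates ωB97M-V with def2-TZVPD. The energy of the separated reactants was raised by four tenths of a kcal/mol, a shift fitted to DFT on steps of this kind.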